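`[H]/N=[C:4](\[C:2]#N)[NH:7][C:1](=O)O`

How high is the barrier of this step, and what margin belongs on a further step of its class? The ring of four atoms in which the bonds change at the saddle point, C1, C2, C4 and N7, belongs to the reaction `[H]/N=[C:4](\[C:2]#N)[NH:7][C:1](=O)O>>N#[C:2][C:1](=O)O.N=[C:4]=[NH:7]`. What changes in this step is this: a carbon-carbon bond forms, a carbon-carbon bond breaks, a carbon-nitrogen bond breaks and a carbon-nitrogen single bond becomes a double bond; the class of this step holds steps that start from one molecule, taken from two public data sets and computed anew, that share one pattern of such changes with it. Membership goes by the changing bonds and by which of them share an atom, not by what else the molecule bears; the largest member has 10 non-hydrogen atoms. The reactant `[H]/N=[C:4](\[C:2]#N)[NH:7][C:1](=O)O` is one open-chain molecule with no formal charge on any atom. Its centre is C4, which bears three groups: a doubly bonded imine nitrogen with its hydrogen, a cyano group attached through C2, and N7. N7 bears one hydrogen and joins C4 to C1. C1 is the carbon of a carbamic acid unit: it bears a carbonyl oxygen, a hydroxyl group and N7. The chain C1, N7, C4, C2 links the two carbons that become bonded. The C4-C2 bond breaks and the new bond C1-C2 forms. The N7-C1 bond breaks, and N7-C4 rises to a double bond. Two molecules result. In cyanoformic acid `N#[C:2][C:1](=O)O`, C1 bears the cyano group through C2 in place of N7. In carbodiimide `N=[C:4]=[NH:7]`, C4 stands between two nitrogen atoms with a double bond to each, and N7 bears one hydrogen. Measured from the minimum at the reactant end of the path, the two barriers share one level, B3LYP-D3(BJ)/def2-SVP, which also gave geometries and harmonic frequencies; the gas counts as ideal, 1 atm, 298.15 K; in this class one molecule passes through the saddle point. A Gibbs free energy of activation adds to the electronic barrier the changes in zero-point energy, thermal enthalpy and, times minus the temperature, entropy. This step has an electronic barrier of 81.4 kcal/mol; in free energy it stands at 77.0 kcal/mol: a correction of -4.4 kcal/mol. By itself the entropy term is -0.5 kcal/mol: on one molecule's way to the saddle point, translation and nearly all rotation stay as they were. 151 steps of the class are counted: their median correction is -3.0 kcal/mol, and four of five run from -4.1 kcal/mol to -1.5 kcal/mol; this step's correction lies under that range. On a further step of the class take 3.0 kcal/mol off the electronic barrier and keep a margin of 1.5 kcal/mol: that held in at least four of five counted steps. Tried on this step: 81.4 kcal/mol with 3.0 kcal/mol taken off comes to 78.4 kcal/mol; the calculation gives 77.0 kcal/mol: 1.4 kcal/mol off, inside the margin; the margin is the greater distance from the median to an end of the range, so a step past the end nearer the median may still fall inside it.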